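Start with the drawing: `C[Si:9](C)(C)[O:1]/[CH:6]=[CH:2]\[C:8](C(F)(F)F)=[O:5]>>C[Si:9](C)(C)[O:5]/[C:8](C(F)(F)F)=[CH:2]\[CH:6]=[O:1]`. Si9 carries three methyl groups and sits on O1. O1 is attached to C6, and C6 is double-bonded to C2. C2 is joined to C8, which bears the trifluoromethyl group and a double bond to O5. C6 and C2 each carry one hydrogen. On the right the same chain of atoms appears, with silicon on O5. O5-Si9 forms and O1-Si9 breaks. C8-C2 rises to a double bond and C6-O1 rises to a double bond. O5-C8 drops to a single bond and C2-C6 drops to a single bond.

The step drawn here, read from left to right, is a 1,5-shift of a silyl group between the two oxygens of a silyl enol ether of a 1,3-dicarbonyl compound.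

The drawing settles which bonds change. What would it take to change them, and where would the step end? The forecaster reasoned that the new bond to silicon would be partly made before the old one was lost. The forecaster thought the conjugated backbone already held O1 and O5 cis. The forecaster argued that silicon would pay for spreading its coordination between the two oxygens. For the ends of the step, the forecaster reasoned that a carbonyl beside the trifluoromethyl group would be a poor one. The forecaster expected relief when that ketone became an enol ether. The silyl enol ether should also gain from a more substituted alkene. The new aldehyde was thought to offset part of this gain. The forecaster concluded that the product would lie below the reactant.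

A height needs its terms: barriers are counted from the minimum at the reactant end of the path; unless something else is named they are given in electronic energy, in the gas phase, at ωB97M-V/def2-TZVP//B3LYP-D3(BJ)/def2-SVP. For this step the calculation finds a barrier of 12.7 kcal/mol in electronic energy above the minimum at the reactant end of the path at ωB97M-V/def2-TZVP//B3LYP-D3(BJ)/def2-SVP in the gas phase. On the barrier, the blind forecast of 22.0 kcal/mol for the barrier in electronic energy above the minimum at the reactant end of the path at ωB97M-V/def2-TZVP//B3LYP-D3(BJ)/def2-SVP in the gas phase lies 9.3 kcal/mol over the calculated value.

How far does that figure depend on the method? The barrier in electronic energy above the minimum at the reactant end of the path in the gas phase, always with the saddle point and the minima on both sides as optimised at B3LYP-D3(BJ)/def2-SVP, comes to 12.8 kcal/mol at B3LYP-D3(BJ)/def2-SVP, 14.5 kcal/mol at B3LYP-D3(BJ)/def2-TZVP, 14.9 kcal/mol at ωB97X-D/6-311+G(d,p), 13.2 kcal/mol at ωB97X-D/def2-SVP and 12.7 kcal/mol at ωB97M-V/def2-TZVP. And what does each change do, set against the level of the geometries? In electronic energy in the gas phase, the change from B3LYP-D3(BJ)/def2-SVP to B3LYP-D3(BJ)/def2-TZVP//B3LYP-D3(BJ)/def2-SVP raises the barrier, counted from the minimum at the reactant end of the path, by 1.7 kcal/mol. Next, in electronic energy in the gas phase, the change from B3LYP-D3(BJ)/def2-SVP to ωB97X-D/6-311+G(d,p)//B3LYP-D3(BJ)/def2-SVP raises the barrier, counted from the minimum at the reactant end of the path, by 2.1 kcal/mol. As a last comparison of this kind, in electronic energy in the gas phase, the change from B3LYP-D3(BJ)/def2-SVP to ωB97X-D/def2-SVP//B3LYP-D3(BJ)/def2-SVP moves the barrier, counted from the minimum at the reactant end of the path, by 0.4 kcal/mol, which counts as about the same.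

What happens once a continuum surrounds the molecule? Going from the gas phase to a conductor-like polarizable continuum model of acetonitrile at B3LYP-D3(BJ)/def2-SVP, in electronic energy, moves the barrier, counted from the minimum at the reactant end of the path, by 0.2 kcal/mol, which counts as about the same, and going from the gas phase to the SMD (solvation model based on density) continuum model of acetonitrile at B3LYP-D3(BJ)/def2-SVP, in electronic energy, moves the barrier, counted from the minimum at the reactant end of the path, by 0.0 kcal/mol, which counts as about the same. For the second solvent, going from the gas phase to a conductor-like polarizable continuum model of toluene at B3LYP-D3(BJ)/def2-SVP, in electronic energy, moves the barrier, counted from the minimum at the reactant end of the path, by 0.1 kcal/mol, which counts as about the same, and going from the gas phase to the SMD (solvation model based on density) continuum model of toluene at B3LYP-D3(BJ)/def2-SVP, in electronic energy, moves the barrier, counted from the minimum at the reactant end of the path, by 0.0 kcal/mol, which counts as about the same.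

Where does the step lead? The path closes with a reaction energy of -1.0 kcal/mol in electronic energy between the minima at the two ends of the path at B3LYP-D3(BJ)/def2-SVP in the gas phase. The calculation also reports a reaction energy of -1.3 kcal/mol in electronic energy between the minima at the two ends of the path at ωB97M-V/def2-TZVP//B3LYP-D3(BJ)/def2-SVP in the gas phase. The blind forecast of -3.0 kcal/mol for the reaction energy in electronic energy between the minima at the two ends of the path at ωB97M-V/def2-TZVP//B3LYP-D3(BJ)/def2-SVP in the gas phase lies 1.7 kcal/mol under the calculated value and counts as a hit.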